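Six reacting atoms form the ring in which the bonds change, and the step as drawn is `CO[c:2]1[cH:7][cH:8]o[cH:9]1.Fc1cc(F)cc([CH:1]=[O:5])c1>>CO[C:2]1=[CH:7][C@H:8]2O[C@@H:9]1[C@H:1](c1cc(F)cc(F)c1)[O:5]2`. Four of them, C9, C2, C7 and C8, belong to the ring of `CO[c:2]1[cH:7][cH:8]o[cH:9]1`, where C2 carries the methoxy group; the other two, C1 and O5, are the carbonyl carbon and oxygen of `[O:5]=[CH:1]c1cc(F)cc(F)c1`. C9-C1 and C8-O5 are the new bonds. C2-C7 rises to a double bond, C9-C2 drops to a single bond, C7-C8 drops to a single bond, and C1-O5 drops to a single bond. The transition state is exo. As drawn, from left to right, this step is a hetero-Diels-Alder reaction of a diene with a heterodienophile.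

How high is the barrier of this step, and does that word stand for one number? What does a change in the kind of energy do to it, and what does a change of level do?

The level is ωB97M-V/def2-TZVP//B3LYP-D3(BJ)/def2-SVP in the gas phase, the energies are given in electronic energy and a barrier is counted from the separated molecules, unless something else is named. The calculation gives this saddle point a barrier of 18.2 kcal/mol at ωB97M-V/def2-TZVP//B3LYP-D3(BJ)/def2-SVP in the gas phase, in electronic energy, above the separated molecules.

What does zero-point energy bring? The step carries a barrier of 19.6 kcal/mol at ωB97M-V/def2-TZVP//B3LYP-D3(BJ)/def2-SVP in the gas phase, in electronic energy with zero-point energy, above the separated molecules. At B3LYP-D3(BJ)/def2-SVP in the gas phase, electronic energy with zero-point energy in place of electronic energy raises the barrier, counted from the separated molecules, by 1.4 kcal/mol.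

And enthalpy? Here the step carries a barrier of 19.0 kcal/mol at ωB97M-V/def2-TZVP//B3LYP-D3(BJ)/def2-SVP in the gas phase, in enthalpy, above the separated molecules. At B3LYP-D3(BJ)/def2-SVP in the gas phase, enthalpy in place of electronic energy moves the barrier, counted from the separated molecules, by 0.8 kcal/mol: the two values count as about the same.

What stands at the saddle point in free energy? The same structures yield a barrier of 32.8 kcal/mol at ωB97M-V/def2-TZVP//B3LYP-D3(BJ)/def2-SVP in the gas phase, in free energy (harmonic, 1 atm), above the separated molecules. At B3LYP-D3(BJ)/def2-SVP in the gas phase, free energy (harmonic, 1 atm) in place of electronic energy raises the barrier, counted from the separated molecules, by 14.6 kcal/mol.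

How do soft vibrations enter? The treatment of low modes after Grimme gives each vibration an entropy between that of a harmonic oscillator and that of a free rotor, nearer the rotor the softer the vibration, and keeps zero-point energy and enthalpy harmonic. With this treatment the step carries a barrier of 33.9 kcal/mol at ωB97M-V/def2-TZVP//B3LYP-D3(BJ)/def2-SVP in the gas phase, in free energy (low modes after Grimme, 1 atm), above the separated molecules.

What does the standard state do? The harmonic treatment now yields a barrier of 30.9 kcal/mol at ωB97M-V/def2-TZVP//B3LYP-D3(BJ)/def2-SVP in the gas phase, in free energy (harmonic, 1 M), above the separated molecules, and the treatment after Grimme yields a barrier of 32.0 kcal/mol at ωB97M-V/def2-TZVP//B3LYP-D3(BJ)/def2-SVP in the gas phase, in free energy (low modes after Grimme, 1 M), above the separated molecules.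

What happens on the same geometries when the method changes? Level after level on the same structures (the saddle point and the minima on both sides, from B3LYP-D3(BJ)/def2-SVP), the barrier in electronic energy above the separated molecules in the gas phase reads 18.1 kcal/mol at B3LYP-D3(BJ)/def2-SVP, 16.7 kcal/mol at B3LYP-D3(BJ)/6-31G(d), 18.0 kcal/mol at M06-2X/6-311+G(d,p), 19.1 kcal/mol at ωB97X-D/6-311+G(d,p) and 18.2 kcal/mol at ωB97M-V/def2-TZVP.

How does each of these stand against the level of the geometry? In electronic energy in the gas phase, the change from B3LYP-D3(BJ)/def2-SVP to B3LYP-D3(BJ)/6-31G(d)//B3LYP-D3(BJ)/def2-SVP lowers the barrier, counted from the separated molecules, by 1.4 kcal/mol. In electronic energy in the gas phase, the change from B3LYP-D3(BJ)/def2-SVP to M06-2X/6-311+G(d,p)//B3LYP-D3(BJ)/def2-SVP moves the barrier, counted from the separated molecules, by 0.1 kcal/mol: the two values count as about the same. In electronic energy in the gas phase, the change from B3LYP-D3(BJ)/def2-SVP to ωB97X-D/6-311+G(d,p)//B3LYP-D3(BJ)/def2-SVP moves the barrier, counted from the separated molecules, by 1.0 kcal/mol: the two values count as about the same.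

Where does the step lead? The path ends with a 0.0 kcal/mol reaction energy at ωB97M-V/def2-TZVP//B3LYP-D3(BJ)/def2-SVP in the gas phase, in electronic energy, between the minima at the two ends of the path. The same path shows a 7.8 kcal/mol reaction energy at B3LYP-D3(BJ)/def2-SVP in the gas phase, in electronic energy, between the minima at the two ends of the path.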